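Before anything else, look at what sits on the reacting atoms. You have a methyl member, drawn as `C[C:7]#[N+:3][CH2-:9].C[C:8]#[C:6]c1ccoc1>>C[C:7]1=[N:3][CH2:9][C:8](C)=[C:6]1c1ccoc1`, and a hydrogen member, drawn as `[CH:7]#[N+:3][CH2-:9].C[C:8]#[C:6]c1ccoc1>>C[C:8]1=[C:6](c2ccoc2)[CH:7]=[N:3][CH2:9]1`. The alkyne is the same in both, `C[C:8]#[C:6]c1ccoc1`: C6 carries the furan ring and C8 carries a methyl group. The other partner differs, `[CH2-:9][N+:3]#[C:7]C` against `[CH:7]#[N+:3][CH2-:9]`. Which atom holds the difference? It is C7, at one end of the carbon-nitrogen-carbon chain, while C9 is a methylene end in both members. C7 carries a methyl group in one member and a hydrogen in the other. Two bonds form in the same step, C7-C6 and C9-C8. The product holds a five-membered ring. Notice where that puts the change: directly on an atom that gains a bond, and that atom bonds to the carbon bearing the furan ring.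

What should a methyl group do there? The forecaster argued that the methyl group should donate into the dipole and ease the addition a little. The forecaster reasoned that the same group would stabilize the ylide before it reacts, which should work the other way. The forecaster expected the methyl group on C7 to meet the furan ring on C6 as those carbons approach. It reasoned that a hydrogen on C7 would meet no such obstacle. It judged that this obstacle would outweigh the orbital benefit. The forecaster concluded that the hydrogen member would have the lower barrier, and it guessed a figure for the gap.

Barriers are counted from the separated molecules; unless something else is named they are given in electronic energy, in the gas phase, at ωB97M-V/def2-TZVP//B3LYP-D3(BJ)/def2-SVP. The blind forecast that the hydrogen member would have the lower barrier does not hold: the barrier in electronic energy above the separated molecules at ωB97M-V/def2-TZVP//B3LYP-D3(BJ)/def2-SVP in the gas phase for the hydrogen member, 12.3 kcal/mol, is higher than that for the methyl member, 10.4 kcal/mol. On the size of the gap: the blind forecast of 2.0 kcal/mol for the gap by which the hydrogen member would lie below the other, both barriers taken in electronic energy above the separated molecules at ωB97M-V/def2-TZVP//B3LYP-D3(BJ)/def2-SVP in the gas phase, came out 3.9 kcal/mol too large. Going from one member to the other, the barrier in electronic energy above the separated molecules at ωB97M-V/def2-TZVP//B3LYP-D3(BJ)/def2-SVP in the gas phase of the methyl member lies 1.9 kcal/mol below that of the hydrogen member.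

Now open up each transition state. The group stands on C7. The bond to ask about is C7-C6, then C9-C8. By bond order is meant the Wiberg bond order in the IAO basis, at B3LYP-D3(BJ)/def2-SVP. How far has each bond come? C9-C8 and C7-C6 are about equally far along at the transition state of the hydrogen member, and C9-C8 and C7-C6 are about equally far along at the transition state of the methyl member. Where on the path do you find these saddle points? The transition state is early in both members. What do you see when you set the two members side by side? The two members are about the same in the mean share of their change in bond order that the two forming bonds have made, the share of its change in bond order that C7-C6 has made, the share of its change in bond order that C9-C8 has made and the synchronicity, all at the transition state.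

Where does the step end? The reaction energy in electronic energy between the separate, relaxed molecules of the two sides at ωB97M-V/def2-TZVP//B3LYP-D3(BJ)/def2-SVP in the gas phase for the hydrogen member, -93.5 kcal/mol, is higher than that for the methyl member, -95.2 kcal/mol.

Finally, how far does the effect hang on the level? The barrier in electronic energy above the separated molecules at B3LYP-D3(BJ)/def2-SVP in the gas phase for the methyl member, 7.9 kcal/mol, is lower than that for the hydrogen member, 10.2 kcal/mol.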